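`COc1ccc(-[c:5]2[n:1][s:7][c:3](=O)[o:6]2)s1`

What do I have? C5 carries a thiophene ring, and that thiophene bears a methoxy group. C5 is also bonded to N1 and O6. N1 is bonded to S7. C3 sits between S7 and O6 and carries a carbonyl oxygen. The ring with the carbonyl has five atoms. The step as drawn is `COc1ccc(-[c:5]2[n:1][s:7][c:3](=O)[o:6]2)s1>>COc1ccc([C:5]#[N+:1][S-:7])s1.O=[C:3]=[O:6]`. As drawn, from left to right, this step is a loss of carbon dioxide from a 1,3,4-oxathiazol-2-one to a nitrile sulfide. I count two bonds that break: C5-O6 and S7-C3. On the right, C5-N1 is drawn as a triple bond. C3 and O6 leave in carbon dioxide.

I start from the forecaster's reasoning. The forecaster reasoned that S7-C3 would be a weak single bond. It reasoned that C3 would become the carbon of carbon dioxide and that this would assist the cleavage. The forecaster thought C5-O6 would have partial double-bond character. It expected that bond to resist stretching until the sulfur side had opened. From this the forecaster expected S7-C3 to change before C5-O6. The whole fragmentation was expected to run in one stage through one transition state. That transition state should lie roughly midway. The forecaster argued that a stable ring giving a high-energy nitrile sulfide would be a demanding fragmentation. It also thought the methoxythiophene would lower the barrier modestly.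

I turn to the path. What follows is electronic energy at B3LYP-D3(BJ)/def2-SVP in the gas phase wherever nothing else is named, with each barrier counted from the minimum at the reactant end of the path. The bond orders are of Wiberg's kind, in the IAO basis. The atoms to watch are C5, O6, S7 and C3. At 3% of the stretch of the path in which the bonds change the electronic energy at B3LYP-D3(BJ)/def2-SVP in the gas phase is 10.5 kcal/mol above the minimum at the reactant end of the path, with C5-O6 at 1.48 Å (bond order 0.93), S7-C3 at 1.84 Å (0.98).

Where does the transition state lie? The transition state comes at 46% of the stretch of the path in which the bonds change. The blind forecast that the transition state would be central holds: the two breaking bonds have made 59% of their change in bond order at the transition state, on average: by that measure (under 40% early, over 60% late) it is central; where it lies on the way, in per cent of the stretch, is another measure.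

How high is the climb? One answer is a 40.3 kcal/mol barrier in electronic energy above the minimum at the reactant end of the path at ωB97M-V/def2-TZVP//B3LYP-D3(BJ)/def2-SVP in the gas phase. The path's own answer is a 33.4 kcal/mol barrier in electronic energy above the minimum at the reactant end of the path at B3LYP-D3(BJ)/def2-SVP in the gas phase. The blind forecast of 31.0 kcal/mol for the barrier in electronic energy above the minimum at the reactant end of the path at B3LYP-D3(BJ)/def2-SVP in the gas phase came out 2.4 kcal/mol too low.

How many stages does the path have? The blind forecast that the path would run in one stage holds: the path runs in one stage.

Do the bonds change together or one after the other? The forecast that S7-C3 would change before C5-O6 along the path does not hold: along the path S7-C3 lags behind C5-O6. I take C5-O6 on its own. C5-O6 is half changed at 30% of the stretch of the path in which the bonds change. Now S7-C3. S7-C3 is half changed at 50% of that stretch.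

I check C5-O6 and S7-C3 again. At 49% of the stretch of the path in which the bonds change the electronic energy at B3LYP-D3(BJ)/def2-SVP in the gas phase is 33.3 kcal/mol above the minimum at the reactant end of the path, with C5-O6 at 2.09 Å (bond order 0.22), S7-C3 at 2.16 Å (0.53).

At 49% of that stretch the path is not yet at its end: the energy there lies 25.2 kcal/mol above the minimum at the product end of the path. I end with a reaction energy in electronic energy between the minima at the two ends of the path at B3LYP-D3(BJ)/def2-SVP in the gas phase that comes to 8.1 kcal/mol. This step's reaction energy is better taken from ωB97M-V/def2-TZVP, which on the same geometries gives +17.8 kcal/mol.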